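`Cc1cc(-c2cccc([N+](=O)[O-])c2)c[c:4]([N:3]=[N+:5]=[N-:2])[n:6]1`

Trust the drawing first, and only the drawing. The reactant has a pyridine ring with three things on it. C4 of that ring carries the azide group: N3 is bonded to C4, N5 stands in the middle of the chain, and N2 is its free end. N6, the ring nitrogen, is the direct neighbour of C4, and the ring carbon on its other side carries the methyl group. The nitrophenyl group stands on the ring carbon across from N6.

The step as drawn is `Cc1cc(-c2cccc([N+](=O)[O-])c2)c[c:4]([N:3]=[N+:5]=[N-:2])[n:6]1>>Cc1cc(-c2cccc([N+](=O)[O-])c2)c[c:4]2[n:3][n:5][n:2][n:6]12`. The step drawn here, read from left to right, is an azide-tetrazole ring closure.

N6-N2 forms, so a ring closes through C4, N3, N5, N2 and N6. In the reactant as drawn, C4-N3 is a single bond, N3, N5 and N2 are strung on two double bonds, N5 has a positive formal charge and N2 a negative one; in the new ring of the product neither charge is left. The methyl and nitrophenyl groups stay where they are drawn on both sides. The bond to watch along the path is N6-N2, the one that has to be made.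

Every other claim has to come from the calculation, and a sceptic asks what its numbers mean before using them. The bond orders are of Wiberg's kind, in the IAO basis. Unless something else is named, barriers are counted from the minimum at the reactant end of the path and given in electronic energy, in the gas phase, at B3LYP-D3(BJ)/def2-SVP. The path has a single stage.

Where, then, does the transition state lie on the way from one end to the other? The transition state comes at 47% of the stretch of the path in which the bonds change. And how far has the bond change come by that place? Judged by how far the bond change has come at the transition state, 36% (under 40% early, over 60% late), the transition state is early; the per cent of the stretch says where it lies on the way, which is another measure.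

Now N6 and N2 themselves. How wide is the gap between them on the climb? At 47% of the stretch of the path in which the bonds change, the electronic energy at B3LYP-D3(BJ)/def2-SVP in the gas phase is 19.9 kcal/mol above the minimum at the reactant end of the path, with N6-N2 at 2.00 Å (bond order 0.44). How high is the climb, then? The climb comes out as a barrier of 19.9 kcal/mol in electronic energy above the minimum at the reactant end of the path at B3LYP-D3(BJ)/def2-SVP in the gas phase. Beside it stands a barrier of 19.7 kcal/mol in electronic energy above the minimum at the reactant end of the path at ωB97M-V/def2-TZVP//B3LYP-D3(BJ)/def2-SVP in the gas phase.

Back to N6-N2: at which point of the stretch does it reach the middle of its change? N6-N2 reaches half of its change at 60% of the stretch of the path in which the bonds change. What has become of N6-N2 further along, past the crest? At 73% of the stretch of the path in which the bonds change, the electronic energy at B3LYP-D3(BJ)/def2-SVP in the gas phase is 15.8 kcal/mol above the minimum at the reactant end of the path, with N6-N2 at 1.71 Å (bond order 0.78). The path goes on beyond the point at 73% of that stretch: the energy there is still 16.1 kcal/mol above the minimum at the product end of the path. Next comes a reaction energy of -0.3 kcal/mol in electronic energy between the minima at the two ends of the path at B3LYP-D3(BJ)/def2-SVP in the gas phase.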